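A: Start with the groups on the reacting atoms in `O=[S@:9]1[CH2:3][CH:8]=[CH:5][C@@H:7](c2ccccn2)[O:6]1>>O=[S:9]=[O:6].c1ccc(/[CH:7]=[CH:5]\[CH:8]=[CH2:3])nc1`. C7 carries the pyridyl ring and is bonded to O6, C3 is a methylene end bonded to S9, and S9 also bears an oxygen outside the ring. The ring is six-membered: S9, O6, C7, C5, C8 and C3, with a double bond between C8 and C5.

B: Which bonds have to change?

A: C3-S9 breaks and C7-O6 breaks. C8-C5 drops to a single bond. C3-C8 rises to a double bond, C5-C7 rises to a double bond, and O6-S9 rises to a double bond. The two products are sulfur dioxide and a diene that keeps the pyridyl ring on C7. The step drawn here, read from left to right, is a retro-hetero-Diels-Alder loss of sulfur dioxide from a sultine to a diene.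

B: What would one expect from these structures alone, before any energy?

A: The forecaster reasoned that the pyridyl ring would stabilize the diene and ease cleavage at C7. It thought that the size and polarizability of sulfur would make C3-S9 weak. It expected free sulfur dioxide to lower the barrier and the reaction energy. The forecaster argued that one new sulfur-oxygen pi bond and the extended conjugation would still fall short of the two lost sigma bonds. That should leave the reaction uphill in electronic energy, and the barrier should stay within reach of gentle heating.

B: So how high is the saddle point?

A: What follows is electronic energy at ωB97M-V/def2-TZVP on geometries from B3LYP-D3(BJ)/def2-SVP in the gas phase wherever nothing else is named, with each barrier counted from the reactant at its lowest located minimum. The exo transition state, with its ring of six reacting atoms, has a barrier in electronic energy above the reactant at its lowest located minimum at ωB97M-V/def2-TZVP//B3LYP-D3(BJ)/def2-SVP in the gas phase that comes to 28.8 kcal/mol. The blind forecast of 24.0 kcal/mol for the barrier in electronic energy above the reactant at its lowest located minimum at ωB97M-V/def2-TZVP//B3LYP-D3(BJ)/def2-SVP in the gas phase was 4.8 kcal/mol too low.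

B: Where else can the count begin?

A: The minimum at the reactant end of the path is a starting point of its own, and from there the calculation has a barrier in electronic energy above the minimum at the reactant end of the path at ωB97M-V/def2-TZVP//B3LYP-D3(BJ)/def2-SVP in the gas phase that comes to 25.8 kcal/mol.

B: Now keep those geometries and change the method. What comes of the barrier?

A: With the saddle point and the minima on both sides kept as optimised at B3LYP-D3(BJ)/def2-SVP, the barrier in electronic energy above the reactant at its lowest located minimum in the gas phase comes to 21.9 kcal/mol at B3LYP-D3(BJ)/def2-SVP, 29.3 kcal/mol at M06-2X/def2-TZVP, 28.8 kcal/mol at ωB97X-D/6-311+G(d,p), 31.2 kcal/mol at ωB97X-D/def2-SVP and 28.8 kcal/mol at ωB97M-V/def2-TZVP.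

B: And each shift, measured against the level of the geometries?

A: In electronic energy in the gas phase, the change from B3LYP-D3(BJ)/def2-SVP to M06-2X/def2-TZVP//B3LYP-D3(BJ)/def2-SVP raises the barrier, counted from the reactant at its lowest located minimum, by 7.4 kcal/mol. Next, in electronic energy in the gas phase, the change from B3LYP-D3(BJ)/def2-SVP to ωB97X-D/6-311+G(d,p)//B3LYP-D3(BJ)/def2-SVP raises the barrier, counted from the reactant at its lowest located minimum, by 6.9 kcal/mol. Then in electronic energy in the gas phase, the change from B3LYP-D3(BJ)/def2-SVP to ωB97X-D/def2-SVP//B3LYP-D3(BJ)/def2-SVP raises the barrier, counted from the reactant at its lowest located minimum, by 9.3 kcal/mol.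

B: What remains is the medium. How far does a continuum move the barrier?

A: Going from the gas phase to a conductor-like polarizable continuum model of acetonitrile at B3LYP-D3(BJ)/def2-SVP, in electronic energy, moves the barrier, counted from the reactant at its lowest located minimum, by 0.9 kcal/mol, which counts as about the same. Alongside it, going from the gas phase to the SMD (solvation model based on density) continuum model of acetonitrile at B3LYP-D3(BJ)/def2-SVP, in electronic energy, moves the barrier, counted from the reactant at its lowest located minimum, by 0.8 kcal/mol, which counts as about the same.

B: And the other continuum medium?

A: Going from the gas phase to a conductor-like polarizable continuum model of toluene at B3LYP-D3(BJ)/def2-SVP, in electronic energy, moves the barrier, counted from the reactant at its lowest located minimum, by 0.5 kcal/mol, which counts as about the same. Alongside it, going from the gas phase to the SMD (solvation model based on density) continuum model of toluene at B3LYP-D3(BJ)/def2-SVP, in electronic energy, moves the barrier, counted from the reactant at its lowest located minimum, by 0.3 kcal/mol, which counts as about the same.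

B: Where does the step lead?

A: The step has a reaction energy in electronic energy between the minima at the two ends of the path at ωB97M-V/def2-TZVP//B3LYP-D3(BJ)/def2-SVP in the gas phase that comes to 5.3 kcal/mol. It also has a reaction energy in electronic energy between the minima at the two ends of the path at B3LYP-D3(BJ)/def2-SVP in the gas phase that comes to 4.5 kcal/mol. Its remaining figure is a reaction energy in electronic energy between the separate, relaxed molecules of the two sides at ωB97M-V/def2-TZVP//B3LYP-D3(BJ)/def2-SVP in the gas phase that comes to 8.3 kcal/mol. The blind forecast of 7.0 kcal/mol for the reaction energy in electronic energy between the separate, relaxed molecules of the two sides at ωB97M-V/def2-TZVP//B3LYP-D3(BJ)/def2-SVP in the gas phase was 1.3 kcal/mol too low, which counts as a hit.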